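`CC[N+:1](=[CH2:7])[O-:6].N#CC[CH:5]=[CH2:4]`

What does replacing the ethyl group on N1 of the nitrone by an allyl group do to the barrier and the transition state of its cycloaddition with `[CH2:4]=[CH:5]CC#N`?

The two nitrones are `[CH2:7]=[N+:1]([O-:6])CC` and `C=CC[N+:1](=[CH2:7])[O-:6]`. In each, N1 bears the varied group, carries the positive formal charge and is bonded to C7 and O6, the two nitrone atoms that gain a bond. The alkene has a cyanomethyl group on C5 and two hydrogens on its terminal carbon C4. The reaction of the ethyl member is `CC[N+:1](=[CH2:7])[O-:6].N#CC[CH:5]=[CH2:4]>>CC[N:1]1[CH2:7][CH2:4][C@@H:5](CC#N)[O:6]1`, and that of the allyl member is `C=CC[N+:1](=[CH2:7])[O-:6].N#CC[CH:5]=[CH2:4]>>C=CC[N:1]1[CH2:7][CH2:4][C@H:5](CC#N)[O:6]1`. Two bonds form, C7-C4 and O6-C5, while C7-N1 and C4-C5 each drop to a single bond. The change therefore sits next to both atoms of the nitrone that gain a bond, on an atom that gains none.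

The forecaster reasoned that a saturated carbon would insulate the allyl double bond from N1. It judged the two groups to be alkyl-type fragments of similar size at nitrogen. The forecaster argued that allyl would be a little more electron-withdrawing than ethyl. It reasoned that the nitrone carbon would then be fractionally less nucleophilic and the barrier slightly raised. The forecaster concluded that the two barriers would be essentially the same, with the ethyl member marginally lower.

Unless something else is named, an energy here is an electronic energy at ωB97M-V/def2-TZVP on geometries from B3LYP-D3(BJ)/def2-SVP in the gas phase, and a barrier is counted from the separated molecules. Each member's transition state is the endo one; the exo paths are not compared here. The blind forecast that the two barriers would come out about the same does not hold: the barrier in electronic energy above the separated molecules at ωB97M-V/def2-TZVP//B3LYP-D3(BJ)/def2-SVP in the gas phase for the allyl member, 9.6 kcal/mol, is lower than that for the ethyl member, 11.4 kcal/mol. On the size of the difference, the blind forecast of 0.3 kcal/mol for the gap between the two barriers in electronic energy above the separated molecules at ωB97M-V/def2-TZVP//B3LYP-D3(BJ)/def2-SVP in the gas phase came out 1.5 kcal/mol too small. In the calculation, the barrier in electronic energy above the separated molecules at ωB97M-V/def2-TZVP//B3LYP-D3(BJ)/def2-SVP in the gas phase of the allyl member lies 1.8 kcal/mol below that of the ethyl member.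

Now to each member's transition state. The group on N1 stands next to C7 and O6, and the bonds to ask about are the two that end on these atoms, C7-C4 and O6-C5. The charges on the four atoms of those bonds come with them. Bond orders are Wiberg bond orders in the IAO basis and charges are IAO charges, at B3LYP-D3(BJ)/def2-SVP. The two members are about the same in the C7-C4 distance, the O6-C5 distance, the charge on C7, the charge on O6, the charge on C4 and the charge on C5, all at the transition state. As for the position along the path, the transition state is early in both members.

The step ends at the products `CCN1CC[C@@H](CC#N)O1` and `C=CCN1CC[C@H](CC#N)O1`, each with a ring of five atoms. For these two ends of the path, the reaction energy in electronic energy between the separate, relaxed molecules of the two sides at ωB97M-V/def2-TZVP//B3LYP-D3(BJ)/def2-SVP in the gas phase for the ethyl member, -36.4 kcal/mol, is higher than that for the allyl member, -39.0 kcal/mol.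

A second pair of barriers closes the answer: the barrier in electronic energy above the separated molecules at B3LYP-D3(BJ)/def2-SVP in the gas phase for the ethyl member, 5.7 kcal/mol, is higher than that for the allyl member, 3.8 kcal/mol.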